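`C[C:7](=[O:1])[O:6][C@H:8](C(F)(F)F)[CH2:5]C=O`

Six atoms form the ring at the saddle point of this step, O1, C7, O6, C8, C5 and H5, and the step as drawn is `C[C:7](=[O:1])[O:6][C@H:8](C(F)(F)F)[CH2:5]C=O>>C[C:7]([OH:1])=[O:6].O=C/[CH:5]=[CH:8]/C(F)(F)F`. As drawn, from left to right, this step is an ester pyrolysis (syn elimination of an acid from a carboxylic or carbonic ester).

Start with the drawing of the starting material, `C[C:7](=[O:1])[O:6][C@@H:8]([CH2:5]C=O)C(F)(F)F`. C8 carries the trifluoromethyl group and the ester oxygen O6. Its neighbour C5 is a methylene carbon joined to the aldehyde group. The carbonyl oxygen of the ester is O1, and it reaches for H5 on C5. The H5-O1 bond forms, while the H5-C5 bond breaks and C8-O6 breaks too. C5-C8 rises to a double bond. O6-C7 rises to a double bond, and C7-O1 drops to a single bond. What comes out is acetic acid, `CC(=O)O`, and the unsaturated aldehyde `O=C/[CH:5]=[CH:8]/C(F)(F)F`. The saddle point is s-cis: the non-reacting carbonyl group on C5 has its oxygen on the same side of its bond to C5 as the forming double bond C5-C8.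

The saddle point and the minima on both sides were optimised at B3LYP-D3(BJ)/def2-SVP, and every other level here is a single point on those geometries. A synthetic chemist reading a paper sees one barrier at one level. How high is this barrier at each of the six levels? How far apart do those numbers lie? And what reaction energy goes with each level?

For what follows, unless the sentence names something else, read every energy as electronic energy at B3LYP-D3(BJ)/def2-SVP in the gas phase and every barrier as measured from the reactant at its lowest located minimum. The geometry's own level comes first, with a barrier of 38.4 kcal/mol in electronic energy above the reactant at its lowest located minimum at B3LYP-D3(BJ)/def2-SVP in the gas phase. The next single point leaves out the dispersion term and returns a barrier of 38.7 kcal/mol in electronic energy above the reactant at its lowest located minimum at B3LYP/def2-SVP//B3LYP-D3(BJ)/def2-SVP in the gas phase. A change of basis set then brings a barrier of 41.6 kcal/mol in electronic energy above the reactant at its lowest located minimum at B3LYP/6-31G(d)//B3LYP-D3(BJ)/def2-SVP in the gas phase. Three further levels use other functionals, and the first of them gives a barrier of 38.5 kcal/mol in electronic energy above the reactant at its lowest located minimum at PBE0-D3(BJ)/def2-SVP//B3LYP-D3(BJ)/def2-SVP in the gas phase. Then comes a barrier of 42.0 kcal/mol in electronic energy above the reactant at its lowest located minimum at ωB97X-D/def2-SVP//B3LYP-D3(BJ)/def2-SVP in the gas phase. The last single point stands at a barrier of 42.7 kcal/mol in electronic energy above the reactant at its lowest located minimum at M06-2X/def2-TZVP//B3LYP-D3(BJ)/def2-SVP in the gas phase.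

Now the reaction energies, with the levels in the same order. The geometry's own level has a 19.7 kcal/mol reaction energy in electronic energy between the separate, relaxed molecules of the two sides at B3LYP-D3(BJ)/def2-SVP in the gas phase. Leaving out the dispersion term gives a 14.6 kcal/mol reaction energy in electronic energy between the separate, relaxed molecules of the two sides at B3LYP/def2-SVP//B3LYP-D3(BJ)/def2-SVP in the gas phase, and the change of basis set gives a 16.6 kcal/mol reaction energy in electronic energy between the separate, relaxed molecules of the two sides at B3LYP/6-31G(d)//B3LYP-D3(BJ)/def2-SVP in the gas phase. The three remaining levels come out with a 23.0 kcal/mol reaction energy in electronic energy between the separate, relaxed molecules of the two sides at PBE0-D3(BJ)/def2-SVP//B3LYP-D3(BJ)/def2-SVP in the gas phase, a 21.9 kcal/mol reaction energy in electronic energy between the separate, relaxed molecules of the two sides at ωB97X-D/def2-SVP//B3LYP-D3(BJ)/def2-SVP in the gas phase and a 17.6 kcal/mol reaction energy in electronic energy between the separate, relaxed molecules of the two sides at M06-2X/def2-TZVP//B3LYP-D3(BJ)/def2-SVP in the gas phase.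

Back to the barrier, with each level set against the geometry's own. Take the dispersion term on its own: at B3LYP-D3(BJ)/def2-SVP, in electronic energy, the D3(BJ) dispersion term moves the barrier, counted from the reactant at its lowest located minimum, by 0.3 kcal/mol: the two values count as about the same. Turning to the basis set, with B3LYP-D3(BJ)/def2-SVP as the reference, B3LYP/6-31G(d)//B3LYP-D3(BJ)/def2-SVP gives a barrier, counted from the reactant at its lowest located minimum, that is 3.2 kcal/mol higher, in electronic energy in the gas phase (this shift includes the effect of dropping the dispersion correction). Among the other functionals, with B3LYP-D3(BJ)/def2-SVP as the reference, PBE0-D3(BJ)/def2-SVP//B3LYP-D3(BJ)/def2-SVP moves the barrier, counted from the reactant at its lowest located minimum, by no more than 0.1 kcal/mol, in electronic energy in the gas phase: the two values count as about the same. Next, with B3LYP-D3(BJ)/def2-SVP as the reference, ωB97X-D/def2-SVP//B3LYP-D3(BJ)/def2-SVP gives a barrier, counted from the reactant at its lowest located minimum, that is 3.6 kcal/mol higher, in electronic energy in the gas phase. Finally, with B3LYP-D3(BJ)/def2-SVP as the reference, M06-2X/def2-TZVP//B3LYP-D3(BJ)/def2-SVP gives a barrier, counted from the reactant at its lowest located minimum, that is 4.3 kcal/mol higher, in electronic energy in the gas phase.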